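What the forecaster could see was the pair of drawn structures, the list of bonds that change, the method and the medium; what it could not see was any energy, any length, any bond order. The reaction is `CC(=O)N[c:2]1o[cH:6][cH:3][cH:9]1.C[N:7]=[O:1]>>CC(=O)N[C@@:2]12O[C@@H:6]([CH:3]=[CH:9]1)[N:7](C)[O:1]2`. In the naming used below, partner A is `CC(=O)N[c:2]1[cH:9][cH:3][cH:6]o1`, which bears C2, C3, C6 and C9, and partner B is `C[N:7]=[O:1]`, which bears O1 and N7. Read off the drawing, partner A is a five-membered ring with one ring oxygen, which joins C2 and C6, and the acetamido group stands on C2. Two bonds are made between the molecules: C6-N7 forms and C2-O1 forms. In the product C3-C9 is drawn double, where C6-C3 and C9-C2 were drawn double in the ring, N7-O1 has dropped from a double to a single bond, and the former ring oxygen bridges C2 and C6. The reacting atoms form a ring of six atoms at the saddle point, and the path treated is the exo one.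

The forecaster reasoned that the acetamido group would act as a donor and would push the highest occupied orbital of the ring toward C6. It thought that the empty orbital of the nitroso group should weigh most heavily on N7. The contact of C6 with N7 was therefore expected to be the tighter of the two, and the contact of C2 with O1 was expected to stay the longer one. For the barrier the forecaster argued that a donor-bearing ring and a reactive nitroso partner should react readily, while the price of giving up the ring's cyclic conjugation and of bringing two molecules together should push the free energy up again. With so well paired a couple, the forecaster concluded that the transition state should come early.

The geometry comes first. The optimised saddle point has C6-N7 at 1.74 Å at the transition state. The forecast of 2.05 Å for C6-N7 came out 0.31 Å too long. The other new contact appears as C2-O1 at 2.30 Å. For this distance, the forecast of 2.40 Å for C2-O1 came out 0.10 Å too long, which counts as a hit.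

How far the bonding has come is a separate question, and it needs a convention: the bond orders are of Wiberg's kind, in the IAO basis and the charges are IAO charges, at B3LYP-D3(BJ)/def2-SVP. On that footing, C6-N7 has made 66% of its change in bond order at the transition state, and C2-O1 has made 29% of its change in bond order. In the same analysis, the two forming bonds have made 47% of their change in bond order on average. On the position along the path, the blind forecast that the transition state would be early does not hold: the saddle point is central.

The energy is left. As to conventions, energies are given in free energy (low modes after Grimme, 1 M) at ωB97M-V/def2-TZVP//B3LYP-D3(BJ)/def2-SVP in the gas phase, unless something else is named, and a barrier is counted from the separated molecules. A decomposition of the electronic barrier is available, in which the 25.5 kcal/mol of electronic energy to distort partner A, the 7.2 kcal/mol of electronic energy to distort partner B and the electronic interaction energy of -18.6 kcal/mol between them add up to the barrier of 14.1 kcal/mol in electronic energy above the separated molecules at B3LYP-D3(BJ)/def2-SVP in the gas phase. For the climb from the two molecules to the saddle point the calculation yields a 34.6 kcal/mol barrier in free energy (low modes after Grimme, 1 M) above the separated molecules at ωB97M-V/def2-TZVP//B3LYP-D3(BJ)/def2-SVP in the gas phase. The blind forecast of 21.0 kcal/mol for the barrier in free energy (low modes after Grimme, 1 M) above the separated molecules at ωB97M-V/def2-TZVP//B3LYP-D3(BJ)/def2-SVP in the gas phase came out 13.6 kcal/mol too low.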